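`CC/[C:8](C)=[S+:7]/[O-:4].c1coc([C:1]#[CH:3])n1`

The ring of the reacting atoms at the saddle point has five members, running C8, S7, O4, C3, C1 and back to C8, in the step drawn as `CC/[C:8](C)=[S+:7]/[O-:4].c1coc([C:1]#[CH:3])n1>>CC[C@:8]1(C)[S:7][O:4][CH:3]=[C:1]1c1ncco1`. The step drawn here, read from left to right, is a 1,3-dipolar cycloaddition of a sulfine (a thiocarbonyl oxide) to an alkyne.

Which atoms does each molecule bring? In `CC/[C:8](C)=[S+:7]/[O-:4]`, C8 is doubly bonded to S7 and S7 is bonded to O4, with a positive formal charge on S7 and a negative one on O4. C8 also carries a methyl and an ethyl group. In `[CH:3]#[C:1]c1ncco1`, C1 and C3 share the triple bond. C3 is the end that carries hydrogen, and C1 carries a ring of three carbons, one oxygen and one nitrogen.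

What has to change on the way to `CC[C@:8]1(C)[S:7][O:4][CH:3]=[C:1]1c1ncco1`? Two bonds form, C8-C1 and O4-C3. C8-S7 drops to a single bond, and C1-C3 drops to a double bond. The formal charges on S7 and O4 are gone in the drawn product.

Where do the structures come from? The saddle point and the minima on both sides were optimised at B3LYP-D3(BJ)/def2-SVP, and every other level here is a single point on those structures. The level is B3LYP-D3(BJ)/def2-SVP in the gas phase and the energies are given in electronic energy, unless something else is named; a barrier is counted from the separated molecules.

How high is the saddle point at the level of the structures themselves? The calculation gives a barrier in electronic energy above the separated molecules at B3LYP-D3(BJ)/def2-SVP in the gas phase that comes to 8.8 kcal/mol. The two sides of the drawing come with a reaction energy in electronic energy between the separate, relaxed molecules of the two sides at B3LYP-D3(BJ)/def2-SVP in the gas phase that comes to -67.9 kcal/mol.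

What stands there once the basis set stays and another functional takes over, at ωB97X-D/def2-SVP? The single point on the saddle structure yields a barrier in electronic energy above the separated molecules at ωB97X-D/def2-SVP//B3LYP-D3(BJ)/def2-SVP in the gas phase that comes to 13.5 kcal/mol. Set against B3LYP-D3(BJ)/def2-SVP, ωB97X-D/def2-SVP//B3LYP-D3(BJ)/def2-SVP raises the barrier, counted from the separated molecules, by 4.7 kcal/mol, both in electronic energy in the gas phase. For the two sides of the step, the single points yield a reaction energy in electronic energy between the separate, relaxed molecules of the two sides at ωB97X-D/def2-SVP//B3LYP-D3(BJ)/def2-SVP in the gas phase that comes to -72.5 kcal/mol.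

And with that functional kept and the basis set exchanged, at ωB97X-D/def2-TZVP? The saddle structure now comes out with a barrier in electronic energy above the separated molecules at ωB97X-D/def2-TZVP//B3LYP-D3(BJ)/def2-SVP in the gas phase that comes to 23.1 kcal/mol. Set against B3LYP-D3(BJ)/def2-SVP, ωB97X-D/def2-TZVP//B3LYP-D3(BJ)/def2-SVP raises the barrier, counted from the separated molecules, by 14.3 kcal/mol, both in electronic energy in the gas phase. The two sides of the step stand at a reaction energy in electronic energy between the separate, relaxed molecules of the two sides at ωB97X-D/def2-TZVP//B3LYP-D3(BJ)/def2-SVP in the gas phase that comes to -53.0 kcal/mol.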